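Which bonds have to be made and which broken in `CC(C)OC[C:7]#[CH:4].C[S:5][OH:3]>>CC(C)OC/[CH:7]=[CH:4]/[S@@:5](C)=[O:3]`?

As drawn, from left to right, this step is a syn addition of a sulfenic acid to an alkyne over five centres, giving the vinyl sulfoxide.

C7-H3 and C4-S5 are the new bonds on the product side, and O3-H3 is gone. H3 passes from O3 to C7. C7-C4 is drawn triple on the left and double on the right.

What are the two molecules on the left? One is an ether with a terminal alkyne. C4 is the end carbon and bears one hydrogen; C7 is the inner alkyne carbon and bears a methylene group, which is tied through the ether oxygen to an isopropyl group. The other is methanesulfenic acid: S5 carries a methyl group and O3, and O3 carries H3.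

What stands on the right? One molecule holds all the atoms of both partners. C4 carries S5 and its own hydrogen, and C7 carries the former H3 and the methylene group.

How is the double bond drawn? H3 and S5 stand on the same side of it, with the methylene group across from S5.

And the sulfur? S5 bears the methyl group, C4 and O3, and its link to oxygen, drawn single in the acid, is drawn double in the sulfoxide. S5 is a stereocentre here, drawn in one configuration.

All energies are electronic energies in the gas phase; the geometries come from B3LYP-D3(BJ)/def2-SVP and stay the same at both levels; by reaction energy is meant the difference between the separate, relaxed molecules of the two sides. This step's reaction energy reads -30.5 kcal/mol at M06-2X/def2-TZVP and -33.2 kcal/mol at ωB97M-V/def2-TZVP: the reaction energy shifts by -2.7 kcal/mol. For this class (289 counted steps), shifts run from -3.4 kcal/mol to -2.6 kcal/mol in eight cases of ten, with a median of -2.9 kcal/mol; among those counted, this step lies inside that span. As to a further step of the class, its reaction energy at M06-2X/def2-TZVP less 2.9 kcal/mol stands for the one at ωB97M-V/def2-TZVP, give or take 0.5 kcal/mol, that span's farthest reach from its median; the margin is on the shift between the two levels alone, not on how accurate either level is. Worked on this step, -30.5 kcal/mol less 2.9 kcal/mol makes -33.4 kcal/mol, where ωB97M-V/def2-TZVP gives -33.2 kcal/mol, 0.2 kcal/mol away, inside the margin.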